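`C[C@@H:3]1[O:6][CH:8]=[C:9]1c1ncco1`

A methyl group stands on C3 and an oxazole ring, joined through the carbon between its nitrogen and its oxygen, stands on C9, in the reaction as drawn: `C[C@@H:3]1[O:6][CH:8]=[C:9]1c1ncco1>>C/[CH:3]=[C:9](/c1ncco1)[CH:8]=[O:6]`. The step drawn here, read from left to right, is a four-electron ring opening of a 2H-oxete.

The reactant is a four-membered ring with its atoms in the order C3, O6, C8, C9, and C9 is bonded back to C3. C3 is the one saturated carbon of that ring: it carries the methyl group and a hydrogen, its two ring neighbours are O6 and C9, and the drawing fixes its configuration. O6 is the ring oxygen, with C3 on one side and C8 on the other. C8 carries one hydrogen and is joined to C9 by the double bond of the ring. C9 carries no hydrogen, and its third partner is the oxazole ring, so that ring is attached directly to the carbon-carbon double bond.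

Four bonds change. O6-C3 breaks, and it is the one bond of the step that is broken outright. O6-C8 rises to a double bond, C9-C3 rises to a double bond, and C8-C9 drops to a single bond.

The product is an open chain. C8 is now an aldehyde carbon, and a new carbon-carbon double bond joins C3, bearing the methyl group, to C9, bearing the oxazole ring and the aldehyde group. As drawn, the methyl group and the aldehyde group stand on the same side of that double bond, and the stereocentre at C3 is gone.

Electronic energies in the gas phase, barriers from the reactant at its lowest located minimum; both levels on geometries from B3LYP-D3(BJ)/def2-SVP. From B3LYP-D3(BJ)/def2-SVP to B3LYP-D3(BJ)/def2-TZVP this step's barrier goes from 28.2 kcal/mol to 26.6 kcal/mol: by -1.6 kcal/mol. Eight of ten of the 206 steps of its class computed alike show a move between -2.4 kcal/mol and -1.3 kcal/mol, with a median of -1.8 kcal/mol: this step lies inside that span. For a next step of this class computed alike: add the class's median to the barrier at B3LYP-D3(BJ)/def2-SVP and allow for 0.6 kcal/mol: so near the sum came to the barrier at B3LYP-D3(BJ)/def2-TZVP in eight of ten or more of these steps. Tried on this step: 26.4 kcal/mol expected, 26.6 kcal/mol found at B3LYP-D3(BJ)/def2-TZVP: off by 0.2 kcal/mol, inside the allowance.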